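`C[S@:2](=[N:7]C(=O)C1CC1)[C:4](C)(C)[CH3:3]`

The bonds in question are H3-N7, H3-C3 and C4-S2, in `C[S@:2](=[N:7]C(=O)C1CC1)[C:4](C)(C)[CH3:3]>>C[S:2][NH:7]C(=O)C1CC1.C[C:4](C)=[CH2:3]`. H3-N7 forms, while H3-C3 and C4-S2 break. C3-C4 rises to a double bond, and this pair of carbons leaves as the alkene. S2 keeps its methyl group and stays bonded to N7, while S2-N7 drops to a single bond. The acyl group carries a three-membered ring.

As drawn, from left to right, this step is a syn elimination of a sulfilimine over five centres, the nitrogen taking the beta hydrogen, giving an alkene and a sulfenamide.

One saddle point separates the two ends of this step. Which number deserves the name of the barrier, what kind of energy does it belong to, and from which minimum is it counted?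

How high is the saddle point, then? Unless something else is named, barriers are counted from the reactant at its lowest located minimum and given in electronic energy, in the gas phase, at ωB97M-V/def2-TZVP//B3LYP-D3(BJ)/def2-SVP. The calculation gives a 32.6 kcal/mol barrier in electronic energy above the reactant at its lowest located minimum at ωB97M-V/def2-TZVP//B3LYP-D3(BJ)/def2-SVP in the gas phase.

What becomes of that figure from one kind of energy to the next? Zero-point energy is the next term on the way. With it, the computed step has a 29.0 kcal/mol barrier in electronic energy with zero-point energy above the reactant at its lowest located minimum at ωB97M-V/def2-TZVP//B3LYP-D3(BJ)/def2-SVP in the gas phase. The same comparison can also be made at the level of the geometries. Going from electronic energy to electronic energy with zero-point energy at B3LYP-D3(BJ)/def2-SVP in the gas phase lowers the barrier, counted from the reactant at its lowest located minimum, by 3.6 kcal/mol.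

What does enthalpy make of the saddle point? The calculation reports a 28.9 kcal/mol barrier in enthalpy above the reactant at its lowest located minimum at ωB97M-V/def2-TZVP//B3LYP-D3(BJ)/def2-SVP in the gas phase.

And the free energy? The harmonic treatment comes out with a 28.7 kcal/mol barrier in free energy (harmonic, 1 atm) above the reactant at its lowest located minimum at ωB97M-V/def2-TZVP//B3LYP-D3(BJ)/def2-SVP in the gas phase. Treating the low modes after Grimme brings a 28.9 kcal/mol barrier in free energy (low modes after Grimme, 1 atm) above the reactant at its lowest located minimum at ωB97M-V/def2-TZVP//B3LYP-D3(BJ)/def2-SVP in the gas phase.

One choice inside the free energy is still open. A standard state fixes the pressure or concentration at which each species is taken to stand when its free energy is quoted. Does that choice show here? The harmonic treatment now has a 28.7 kcal/mol barrier in free energy (harmonic, 1 M) above the reactant at its lowest located minimum at ωB97M-V/def2-TZVP//B3LYP-D3(BJ)/def2-SVP in the gas phase, and the treatment after Grimme has a 28.9 kcal/mol barrier in free energy (low modes after Grimme, 1 M) above the reactant at its lowest located minimum at ωB97M-V/def2-TZVP//B3LYP-D3(BJ)/def2-SVP in the gas phase.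

From where is the count made? The reactant is one molecule, so there is no complex of two partners to set against separated molecules. The minimum at the reactant end of the path is a starting point of its own. Counted from there, the calculation has a 32.6 kcal/mol barrier in electronic energy above the minimum at the reactant end of the path at ωB97M-V/def2-TZVP//B3LYP-D3(BJ)/def2-SVP in the gas phase.

Where does the step lead? It ends at `CSNC(=O)C1CC1` and `C=C(C)C`. The step has a -11.7 kcal/mol reaction energy in electronic energy between the minima at the two ends of the path at B3LYP-D3(BJ)/def2-SVP in the gas phase. It also has a -5.2 kcal/mol reaction energy in electronic energy between the minima at the two ends of the path at ωB97M-V/def2-TZVP//B3LYP-D3(BJ)/def2-SVP in the gas phase.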